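`CCC(=O)[C:1]1=[C:8](C(F)(F)F)[N:9](C)[C:5](=[O:4])[C:7]1=O`

On the reacting atoms of this step sit three groups that can be read off the drawing: a propanoyl group on C1, a trifluoromethyl group on C8 and a methyl group on N9. The step as drawn, with its labels: `CCC(=O)[C:1]1=[C:8](C(F)(F)F)[N:9](C)[C:5](=[O:4])[C:7]1=O>>CCC(=O)[C:1](/[C:8](C(F)(F)F)=[N:9]/C)=[C:7]=O.[C-:5]#[O+:4]`. The step drawn here, read from left to right, is a loss of carbon monoxide from a pyrrole-2,3-dione to an imidoylketene. The left side is one molecule, `CCC(=O)[C:1]1=[C:8](C(F)(F)F)[N:9](C)[C:5](=[O:4])[C:7]1=O`, a five-membered ring of four carbons and one nitrogen. Two neighbouring carbonyl groups stand in that ring, one of them at C5 with its oxygen O4, the other at C7. The ring's carbon-carbon double bond lies between C1 and C8. The right side holds two molecules: `CCC(=O)[C:1](=[C:7]=O)/[C:8](=[N:9]/C)C(F)(F)F`, an open chain with a ketene unit and an imine unit, and `[C-:5]#[O+:4]`, carbon monoxide, made up of C5 and O4. Two bonds break, both at C5. N9-C5 is the ring's amide bond, and C5-C7 joins the two carbonyl carbons. No new bond joins atoms that were apart on the left side. C5-O4 rises to a triple bond, drawn with a formal negative charge on C5 and a formal positive charge on O4. C7-C1 rises to a double bond, and C7 is a ketone carbon on the left side and the middle carbon of the ketene on the right. C1-C8 drops to a single bond. N9-C8 rises to a double bond, the imine of the open chain. A reaction energy here is the product side's energy less the reactant side's, taken between the separate, relaxed molecules of the two sides; the class is one in which one molecule becomes two; the level is B3LYP-D3(BJ)/def2-SVP in the gas phase, for geometries and harmonic frequencies too; free energies are for ideal gases at 298.15 K, each species at 1 atm. This step's reaction energy: 35.5 kcal/mol in electronic energy, 19.1 kcal/mol in free energy; the correction is -16.4 kcal/mol. By itself the entropy term is -13.3 kcal/mol: each of the two products has translation and rotation of its own, where the one reactant had a single share; the remaining -3.1 kcal/mol of the correction comes from zero-point energy and thermal enthalpy. Leaving the class aside and counting all 8,144 computed steps in which one molecule becomes two, none larger than 24 non-hydrogen atoms, the corrections centre on a median of -15.1 kcal/mol, with four in five between -17.1 kcal/mol and -13.3 kcal/mol; for a step whose class is not counted, that gives: electronic reaction energy less 15.1 kcal/mol, margin 2.0 kcal/mol. The margin is too narrow for some kinds of splitting, though, which take off about 18 kcal/mol. -16.5 kcal/mol is the median correction of 226 counted steps of this one class; four in five of them lie from -17.0 kcal/mol to -15.8 kcal/mol; this step's own correction lies inside that range. For a further step of the class: take 16.5 kcal/mol off its electronic reaction energy to obtain the one in free energy; margin 0.7 kcal/mol, that range's farthest reach from its median; it is the correction's spread that the margin measures: how accurate the reaction energy is at this level is another matter. The coarser rule, worked on this step, gives 20.4 kcal/mol where the calculation has 19.1 kcal/mol: 1.3 kcal/mol apart, inside the coarser rule's margin of 2.0 kcal/mol. With the class's median instead, 35.5 kcal/mol less 16.5 kcal/mol makes 19.0 kcal/mol, 0.1 kcal/mol away from the computed 19.1 kcal/mol, inside the class's margin of 0.7 kcal/mol; here the class's rule comes nearer. With the geometries unchanged, a better level, ωB97M-V/def2-TZVP, gives this step an electronic reaction energy of +25.1 kcal/mol.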